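The single change between `[CH2:1]=[CH:5][O:8][CH2:6]/[CH:4]=[CH:9]/CC#N` and `[CH2:1]=[CH:5][O:8][CH2:6]/[CH:4]=[CH:9]/O[Si](C)(C)C` is the group on C9: cyanomethyl in the one, trimethylsiloxy in the other. Every other atom of the two molecules is the same. In the step, C1-C9 forms and O8-C6 breaks; C5-O8 rises to a double bond, C6-C4 rises to a double bond, C1-C5 drops to a single bond and C4-C9 drops to a single bond. The group thus stands directly on an atom that gains a bond. At the transition state of each member the reacting atoms form a ring of six atoms, a chair. What does the exchange on C9 do to the barrier? And what does it do at the transition state, to the bond that forms on C9 and to the bond that breaks at O8?

Energies are given in electronic energy at ωB97M-V/def2-TZVP//B3LYP-D3(BJ)/def2-SVP in the gas phase, unless something else is named, and a barrier is counted from the reactant at its lowest located minimum. In the calculation, from the cyanomethyl member to the trimethylsiloxy member the barrier in electronic energy above the reactant at its lowest located minimum at ωB97M-V/def2-TZVP//B3LYP-D3(BJ)/def2-SVP in the gas phase goes down by 2.0 kcal/mol, from 34.5 kcal/mol to 32.5 kcal/mol. Beside this stands a further pair of barriers: the barrier in electronic energy above the reactant at its lowest located minimum at B3LYP-D3(BJ)/def2-SVP in the gas phase for the trimethylsiloxy member, 25.7 kcal/mol, is lower than that for the cyanomethyl member, 29.4 kcal/mol.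

Bond orders are Wiberg bond orders in the IAO basis and charges are IAO charges, at B3LYP-D3(BJ)/def2-SVP. The group stands on C9. The next bond to ask about is C1-C9. In the optimised transition states, C1-C9 at the transition state of the trimethylsiloxy member, 2.39 Å, is longer than that bond at the transition state of the cyanomethyl member, 2.34 Å. Then comes O8-C6, the bond that breaks: O8-C6 at the transition state of the trimethylsiloxy member, 2.04 Å, is longer than that bond at the transition state of the cyanomethyl member, 1.93 Å. Inside each member, which of these two bonds has come further? O8-C6 is further along than C1-C9 at the transition state of the cyanomethyl member, and at the transition state of the trimethylsiloxy member, C1-C9 is less advanced than O8-C6. On the path as a whole, the transition state is central in both members.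

Charge is the next thing to read, beginning at the atom that carries the exchanged group. At C9, the charge on C9 at the transition state of the cyanomethyl member, -0.06 e, is more negative than that at the transition state of the trimethylsiloxy member, 0.15 e. The two ends of the breaking bond carry charge too: the charge on O8 at the transition state of the cyanomethyl member, -0.41 e, is more positive than that at the transition state of the trimethylsiloxy member, -0.44 e, and the charge on C6 at the transition state of the cyanomethyl member, -0.12 e, is more positive than that at the transition state of the trimethylsiloxy member, -0.15 e. The partner of C9 in the new bond is C1 with a charge of -0.33 e at the transition state of the cyanomethyl member, beside C1 with a charge of -0.35 e at the transition state of the trimethylsiloxy member.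

Where does the step end? Each product holds an aldehyde end at C5 and a terminal double bond between C4 and C6, with the exchanged group still on C9. For the whole step, the reaction energy in electronic energy between the separate, relaxed molecules of the two sides at ωB97M-V/def2-TZVP//B3LYP-D3(BJ)/def2-SVP in the gas phase for the trimethylsiloxy member, -16.4 kcal/mol, is higher than that for the cyanomethyl member, -18.1 kcal/mol.

Which of the two O8-C6 distances goes with the lower barrier?

In this pair the lower barrier in electronic energy above the reactant at its lowest located minimum at ωB97M-V/def2-TZVP//B3LYP-D3(BJ)/def2-SVP in the gas phase goes with the longer O8-C6 distance at the transition state.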